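`[SH-:6].COc1ccc(C[S@@+:2](C)[CH3:8])cc1`

Two bonds change in this reaction: S6-C8 forms and C8-S2 breaks. The reaction as drawn is `[SH-:6].COc1ccc(C[S@@+:2](C)[CH3:8])cc1>>[SH:6][CH3:8].COc1ccc(C[S:2]C)cc1`. On the left stand two ions. The anion `[SH-:6]` consists of S6 and one hydrogen, and its negative formal charge lies on S6. The cation `COc1ccc(C[S@@+:2](C)[CH3:8])cc1` has its positive formal charge on S2, and S2 holds three carbon substituents: the methyl carbon C8, a second methyl group, and a methylene group that leads to a benzene ring with a methoxy group in the para position. The formal charges of the two ions cancel, and both species on the right are neutral. In `[CH3:8][SH:6]`, S6 keeps its hydrogen and carries C8 as a methyl group. In `COc1ccc(C[S:2]C)cc1`, S2 retains the second methyl group and the methylene group. The ring, the methoxy group and the methylene group hold no bond among those that change, and C8 keeps its three hydrogens on both sides of the equation.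

The step drawn here, read from left to right, is a bimolecular nucleophilic substitution at an onium salt by an anion.

Two conventions apply from here on. What follows is electronic energy at B3LYP-D3(BJ)/ma-def2-SVP (with p functions on hydrogen) in a conductor-like polarizable continuum model of acetonitrile wherever nothing else is named, with each barrier counted from the complex of the two partners; the geometries were optimised in that medium too. The bond orders are of Wiberg's kind, in the IAO basis.

The path runs in one stage. The atoms to watch along it are S6, C8 and S2. Where does the transition state lie? The transition state is reached at 44% of the stretch of the path in which the bonds change. How far have S6-C8 and C8-S2 moved there, taken as a pair? At the transition state the two forming and breaking bonds stand, on average, at 45% of their change in bond order; under 40% counts as early and over 60% as late, so it is central; the per cent of the stretch measures something else, the place on the way. And how high is that point? The calculation gives a barrier of 18.0 kcal/mol in electronic energy above the complex of the two partners at B3LYP-D3(BJ)/ma-def2-SVP (with p functions on hydrogen) in a conductor-like polarizable continuum model of acetonitrile. Beside it stands a barrier of 23.4 kcal/mol in electronic energy above the complex of the two partners at ωB97M-V/def2-TZVP//B3LYP-D3(BJ)/ma-def2-SVP (with p functions on hydrogen) in a conductor-like polarizable continuum model of acetonitrile.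

Attention now turns to C8, with S6-C8 and C8-S2. What lengths and bond orders do S6-C8 and C8-S2 show around the transition state? 49% into the stretch of the path in which the bonds change, the electronic energy at B3LYP-D3(BJ)/ma-def2-SVP (with p functions on hydrogen) in a conductor-like polarizable continuum model of acetonitrile stands at 17.7 kcal/mol above the complex of the two partners; S6-C8 is 2.49 Å long (bond order 0.50), C8-S2 is 2.34 Å long (0.44). And where do S6-C8 and C8-S2 stand towards the close of the stretch? 98% into that stretch the energy stands at -5.7 kcal/mol; S6-C8 is 1.97 Å long (bond order 0.96), C8-S2 is 2.83 Å long (0.05).

The point at 98% of that stretch is not the path's end: its energy stands 9.1 kcal/mol above the minimum at the product end of the path. The path carries a -14.8 kcal/mol reaction energy in electronic energy between the minima at the two ends of the path at B3LYP-D3(BJ)/ma-def2-SVP (with p functions on hydrogen) in a conductor-like polarizable continuum model of acetonitrile.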